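Exam question: for the step `C[C@@H]1[C@H](c2ccccc2)[C@@H:6]2[CH:1]=[CH:2][C@H:8]1[C:5](=O)[O:9]2>>O=[C:5]=[O:9].C[C@@H]1[C@H](c2ccccc2)[CH:6]=[CH:1][CH:2]=[CH:8]1`, how high is the barrier, how long are the two breaking bonds at the transition state, and where on the path does that transition state stand?

The forecaster reasoned that a very stable small molecule would leave here and that the new conjugated diene would add to the driving force. The step drawn here, read from left to right, is a retro-Diels-Alder loss of carbon dioxide from the bicyclic adduct of a 2-pyrone and an alkene.

The reactant is a bicyclic lactone whose six-membered carbon ring carries a methyl group and a phenyl group. O9 and C5 form the bridge between C6 and C8, and C5 also bears the carbonyl oxygen. C6 and C8 are also linked through C1 and C2, which share a double bond, and through the two carbons bearing the phenyl and methyl groups, the phenyl carbon next to C6. To reach the products, C8-C5 and C6-O9 break. O9-C5 rises to a double bond, which completes carbon dioxide. In the ring, C2-C1 drops to a single bond, while C8-C2 and C1-C6 rise to double bonds, and a conjugated diene results.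

The forecaster concluded that this driving force should keep the barrier beneath that of a plain fragmentation into two hydrocarbons. It expected the two breaking bonds to stretch unequally. The forecaster argued that the lone pairs on O9 and the carbonyl of the ester group should assist cleavage of C6-O9, and it expected that bond to be the longer one at the transition state. It reasoned that C5 would acquire its second carbon-oxygen double bond as C8-C5 stretched, and it expected C8 to stay partly bonded to C5. Both distances should still lie beyond normal bonding. The forecaster reasoned that much bond breaking would have occurred by the saddle point and that the diene would be largely formed. It thought that the fragments would still interact clearly and that the release of energy would pull the saddle point back toward the reactant. The forecaster concluded that the transition state would be central.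

Now to the optimised geometries. The starting bicycle has C8-C5 measuring 1.53 Å at the reactant end of the path and C6-O9 measuring 1.45 Å. Next comes C8-C5 measuring 1.77 Å at the transition state. The forecast of 2.12 Å for C8-C5 is 0.35 Å longer than the calculated value. The carbon-oxygen bond comes with C6-O9 measuring 2.22 Å. The forecast of 2.30 Å for C6-O9 is 0.08 Å longer than the calculated value and counts as a hit.

The next question concerns bonding. By bond order is meant the Wiberg bond order in the IAO basis, by charge the IAO charge, at B3LYP-D3(BJ)/def2-SVP. The two breaking bonds show C8-C5 with a bond order of 0.61 at the transition state and C6-O9 with a bond order of 0.26. The ring bonds show C8-C2 with a bond order of 1.27, C1-C6 with a bond order of 1.44 and C2-C1 with a bond order of 1.44. The departing group has O9-C5 with a bond order of 1.51. How far have the breaking bonds come? C8-C5 stands at 36% of its change in bond order, and C6-O9 stands at 72% of its change in bond order. On average the two breaking bonds stand at 54% of their change in bond order, with a synchronicity of 0.67 at the transition state. The blind forecast that the transition state would be central holds: this is a central transition state. The path runs in one stage, and along the path C6-O9 changes before C8-C5.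

For the energies, unless something else is named, an energy here is an electronic energy with zero-point energy at ωB97X-D/def2-TZVP on geometries from B3LYP-D3(BJ)/def2-SVP in the gas phase, and a barrier is counted from the reactant at its lowest located minimum. The overall balance of the step is a reaction energy of -10.5 kcal/mol in electronic energy with zero-point energy between the separate, relaxed molecules of the two sides at ωB97X-D/def2-TZVP//B3LYP-D3(BJ)/def2-SVP in the gas phase. How high is the climb to the transition state? The barrier in electronic energy with zero-point energy above the reactant at its lowest located minimum in the gas phase, always with the saddle point and the minima on both sides as optimised at B3LYP-D3(BJ)/def2-SVP, comes to 28.9 kcal/mol at B3LYP-D3(BJ)/def2-SVP, 28.1 kcal/mol at B3LYP-D3(BJ)/6-31G(d), 38.1 kcal/mol at M06-2X/6-31G(d), 35.8 kcal/mol at ωB97M-V/def2-TZVP and 33.8 kcal/mol at ωB97X-D/def2-TZVP. The blind forecast of 30.0 kcal/mol for the barrier in electronic energy with zero-point energy above the reactant at its lowest located minimum at ωB97X-D/def2-TZVP//B3LYP-D3(BJ)/def2-SVP in the gas phase lies 3.8 kcal/mol under the calculated value.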